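A: Both paths start from the same five-membered ring, `CO[B:6](OC)[C@@H:4]1[CH:9]=[CH:5][CH:2]=[C:8]1c1cccnc1`. The dimethoxyboryl group stands on C4, the pyridyl group on C8, and the ring holds two drawn double bonds, C9-C5 and C2-C8.
B: C4 has two ring neighbours, C9 and C8. Can the boron group go to either of them?
A: Yes, and that is the fork. In the shift away from the group, `CO[B:6](OC)[C@@H:4]1[CH:9]=[CH:5][CH:2]=[C:8]1c1cccnc1>>CO[B:6](OC)[C@H:9]1[CH:4]=[C:8](c2cccnc2)[CH:2]=[CH:5]1`, B6-C4 breaks and B6-C9 forms. C4-C8 rises to a double bond, C5-C2 rises to a double bond, C9-C5 drops to a single bond and C2-C8 drops to a single bond. C9 ends up with boron and hydrogen, and the pyridyl group stays on a doubly bonded carbon.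
B: And the rival?
A: In the shift onto the substituted carbon, `CO[B:6](OC)[C@H:4]1[CH:9]=[CH:5][CH:2]=[C:8]1c1cccnc1>>CO[B:6](OC)[C@@:8]1(c2cccnc2)[CH:4]=[CH:9][CH:5]=[CH:2]1`, B6-C4 breaks again, but B6-C8 forms. C4-C9 rises to a double bond, C2-C5 rises to a double bond, C8-C2 drops to a single bond and C5-C9 drops to a single bond. C8 then carries both the boron group and the pyridyl group. The reactants drawn for the two paths are mirror images, but either enantiomer can take either path.
B: So the broken bond is common to both, and the two paths differ in the carbon that receives boron.
A: Right. For what comes, by bond order is meant the Wiberg bond order in the IAO basis, by charge the IAO charge, at B3LYP-D3(BJ)/def2-SVP.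
B: Then three questions. How far have the changing bonds come at each transition state? How high is each barrier? And what differs between the two transition states?
A: Take the bonds. For B6-C4 and B6-C9, on average the two forming and breaking bonds stand at 51% of their change in bond order at the transition state of the shift away from the group path.
B: And for the shift onto the substituted carbon?
A: For B6-C4 and B6-C8, on average the two forming and breaking bonds stand at 58% of their change in bond order at the transition state of the shift onto the substituted carbon path.
B: Where do those structures stand along each path?
A: In the calculation, the transition state is central in both paths.
B: Now the heights.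
A: One convention covers them: barriers are counted from the reactant at its lowest located minimum; unless something else is named they are given in electronic energy, in the gas phase, at ωB97M-V/def2-TZVP//B3LYP-D3(BJ)/def2-SVP.
B: What are the two barriers?
A: The calculation has it that going from the shift away from the group path to the shift onto the substituted carbon path raises the barrier in electronic energy above the reactant at its lowest located minimum at ωB97M-V/def2-TZVP//B3LYP-D3(BJ)/def2-SVP in the gas phase by 2.3 kcal/mol, from 16.1 kcal/mol to 18.4 kcal/mol.
B: And the verdict on the two?
A: The shift away from the group path is favoured over the shift onto the substituted carbon path, of the paths computed.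
B: What do the two transition states share?
A: The two paths are about the same in the charge on B6, the charge on C4 and the synchronicity, all at the transition state.
B: Then turn to the carbon that receives boron. What charge does it carry?
A: The optimised structures have C9 with a charge of -0.21 e at the transition state of the shift away from the group path, beside C8 with a charge of -0.07 e at the transition state of the shift onto the substituted carbon path.
B: What about the products of the two shifts, set against the ring we started from?
A: The reaction energy in electronic energy between the separate, relaxed molecules of the two sides at ωB97M-V/def2-TZVP//B3LYP-D3(BJ)/def2-SVP in the gas phase on the shift away from the group path, 2.1 kcal/mol, is lower than that on the shift onto the substituted carbon path, 8.5 kcal/mol.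
B: One last check on the barriers: what does the geometry's own level give?
A: The barrier in electronic energy above the reactant at its lowest located minimum at B3LYP-D3(BJ)/def2-SVP in the gas phase on the shift away from the group path, 17.2 kcal/mol, is lower than that on the shift onto the substituted carbon path, 19.6 kcal/mol.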